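The forecaster had the drawing and nothing from the calculation: no energy, no length, no charge. It could see the two molecules, the bonds that change, the level and the medium. The reaction as drawn is `C[S:8]CC1CC1.C#C[CH2:2][Br:4]>>C#C[CH2:2][S@@+:8](C)CC1CC1.[Br-:4]`.

As drawn, from left to right, this step is a bimolecular alkylation of a sulfide by an alkyl halide to a sulfonium salt.

Partner A is `C[S:8]CC1CC1`, which bears S8, and partner B is `C#C[CH2:2][Br:4]`, which bears C2 and Br4. S8 carries a methyl group and a cyclopropylmethyl group. The cyclopropyl ring has three carbons and stands one carbon away from sulfur. C2 sits next to the triple bond and carries Br4. S8-C2 forms and C2-Br4 breaks. Both starting molecules are neutral, while the drawn products are a positive sulfur and a free bromide anion.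

The forecaster reasoned that sulfur would push a lone pair into the carbon-bromine bond from the side opposite Br4. It reasoned that the triple bond next to C2 would help that carbon through the transition state. The forecaster judged that bromide would be a good leaving group. Charge should build up along the path, and the polar medium should ease that build-up. The forecaster inferred a figure for the barrier from these points. The forecaster expected C2-Br4 to be stretched beyond its normal length at the transition state. S8-C2 should still be long at that point. Since the two bonds should be stretched by similar fractions, the transition state should be central. The polar medium should also keep it from sliding toward the ion-pair side.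

Now the calculation. The path runs in one stage. Start with the bond that breaks. The starting geometry has C2-Br4 measuring 2.00 Å at the reactant end of the path. The saddle point has C2-Br4 measuring 2.56 Å at the transition state. The forecast of 2.45 Å for C2-Br4 came out 0.11 Å too short, which counts as a hit.

Now the bond that forms. The product has S8-C2 measuring 1.85 Å at the product end of the path. The optimised saddle point has S8-C2 measuring 2.58 Å at the transition state. The forecast of 2.35 Å for S8-C2 came out 0.23 Å too short. The three reacting atoms there make an angle S8-C2-Br4 of 165° at the transition state.

How far have the two bonds come? Bond orders are Wiberg bond orders in the IAO basis and charges are IAO charges, at B3LYP-D3(BJ)/ma-def2-SVP (with p functions on hydrogen). The saddle point carries an S8-C2 bond order of 0.33 at the transition state and a C2-Br4 bond order of 0.41. S8-C2 has made 35% of its change in bond order, and C2-Br4 has made 57% of its change in bond order. On average the two forming and breaking bonds stand at 46% of their change in bond order. The blind forecast that the transition state would be central holds: the saddle point is central. At the transition state, C2-Br4 is further along than S8-C2, and the calculation assigns a synchronicity of 0.76 at the transition state.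

Next, the charges on the atoms at each end of the change. Sulfur goes from a charge of 0.02 e on S8 at the reactant end of the path to a charge of 0.27 e on S8 at the transition state. Bromine goes from a charge of -0.11 e on Br4 at the reactant end of the path to a charge of -0.61 e on Br4 at the transition state.

Then the orbitals of the two molecules as they come together. Partner A brings the HOMO of partner A at -6.2 eV at B3LYP-D3(BJ)/ma-def2-SVP (with p functions on hydrogen), and partner B brings the LUMO of partner B at -1.5 eV at B3LYP-D3(BJ)/ma-def2-SVP (with p functions on hydrogen). The gap from the HOMO of partner B to the LUMO of partner A at B3LYP-D3(BJ)/ma-def2-SVP (with p functions on hydrogen), 8.1 eV, is larger than the gap from the HOMO of partner A to the LUMO of partner B at B3LYP-D3(BJ)/ma-def2-SVP (with p functions on hydrogen), 4.7 eV.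

That leaves the energies. The level is PBE0-D3(BJ)/def2-TZVP//B3LYP-D3(BJ)/ma-def2-SVP (with p functions on hydrogen) in a conductor-like polarizable continuum model of acetonitrile and the energies are given in electronic energy, unless something else is named; a barrier is counted from the complex of the two partners; the geometries were optimised in that medium too. Take the cost of bending the two molecules into shape. The electronic distortion energy of partner B at B3LYP-D3(BJ)/ma-def2-SVP (with p functions on hydrogen) in a conductor-like polarizable continuum model of acetonitrile, 18.5 kcal/mol, is larger than that of partner A, 0.2 kcal/mol. The 0.2 kcal/mol of electronic energy to distort partner A, the 18.5 kcal/mol of electronic energy to distort partner B and the electronic interaction energy of -11.8 kcal/mol between them add up to the barrier of 6.9 kcal/mol in electronic energy above the separated molecules at B3LYP-D3(BJ)/ma-def2-SVP (with p functions on hydrogen) in a conductor-like polarizable continuum model of acetonitrile. Beside it stands a barrier in electronic energy above the complex of the two partners at B3LYP-D3(BJ)/ma-def2-SVP (with p functions on hydrogen) in a conductor-like polarizable continuum model of acetonitrile that comes to 10.4 kcal/mol. One caution: in a basis of this size each partner borrows the other's basis functions once the two are close, which lowers the complex and the transition state by a few kcal/mol against the separated molecules (basis-set superposition). The medium enters the picture next. Going from the gas phase to a conductor-like polarizable continuum model of acetonitrile at B3LYP-D3(BJ)/ma-def2-SVP (with p functions on hydrogen), both on the geometries optimised in a conductor-like polarizable continuum model of acetonitrile, in electronic energy, lowers the barrier, counted from the separated molecules, by 8.1 kcal/mol. Over the whole step the calculation gives a reaction energy of -12.5 kcal/mol in electronic energy between the minima at the two ends of the path at PBE0-D3(BJ)/def2-TZVP//B3LYP-D3(BJ)/ma-def2-SVP (with p functions on hydrogen) in a conductor-like polarizable continuum model of acetonitrile.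

The remaining question is the climb from the complex itself. The calculation arrives at a barrier in electronic energy above the complex of the two partners at PBE0-D3(BJ)/def2-TZVP//B3LYP-D3(BJ)/ma-def2-SVP (with p functions on hydrogen) in a conductor-like polarizable continuum model of acetonitrile that comes to 13.8 kcal/mol. The blind forecast of 20.0 kcal/mol for the barrier in electronic energy above the complex of the two partners at PBE0-D3(BJ)/def2-TZVP//B3LYP-D3(BJ)/ma-def2-SVP (with p functions on hydrogen) in a conductor-like polarizable continuum model of acetonitrile came out 6.2 kcal/mol too high.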